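How far has each of the four forming and breaking bonds come at the saddle point when a hydrogen and a carbon fragment are both handed over to an alkyne? Let us put the whole step on the board: `C[C:9]#[CH:6].[H]/N=[C:7](/C)[O:1][CH3:2]>>[O:1]=[CH2:2].[H]/N=[C:7](/C)[C:9](C)=[CH2:6]`.

We read the reactants as drawn. The alkyne `[CH:6]#[C:9]C` has a terminal carbon, C6, and an internal carbon, C9, which bears a methyl group. The partner `[H]/N=[C:7](/C)[O:1][CH3:2]` has an imine carbon, C7, which carries a methyl group, the nitrogen and the oxygen O1. O1 in turn holds the methyl carbon C2, and H2 is one of the hydrogens on C2.

Now the products. H2-C6 forms and C7-C9 forms, so both alkyne carbons pick up a new partner. C2-H2 breaks and C7-O1 breaks, and that releases O1 and C2 as `[CH2:2]=[O:1]`. C2-O1 rises to a double bond, and C9-C6 drops to a double bond in `[H]/N=[C:7](/C)[C:9](=[CH2:6])C`. The reacting atoms H2, C6, C9, C7, O1 and C2 close a ring of six atoms at the transition state.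

Two things happen across that ring: a hydrogen changes carbons, and the imine carbon changes its partner from oxygen to carbon. Are the two exchanges equally advanced at the saddle point? And what does the whole reorganisation cost?

The energies are electronic energies at B3LYP-D3/TZVP in the gas phase, each side as the set optimised it, each molecule on its own: the energies and the saddle point come from the RGD1 data set, which assigned the saddle point to this reaction with a trained classifier and reports no path followed from it at a DFT level. Ours are the bond orders (Wiberg, IAO basis) and the IAO charges, at B3LYP-D3(BJ)/def2-SVP on the set's geometries.

We look at the distances, and the optimised saddle point has H2-C6 at 1.18 Å and C7-C9 at 2.15 Å and C2-H2 at 1.64 Å and C7-O1 at 1.49 Å at the transition state. For the hydrogen exchange we ask how the two bonds to H2 stand against each other: C2-H2 and H2-C6 are about equally far along at the transition state. In shares of the change, C2-H2 stands at 74% of its change in bond order at the transition state, and H2-C6 stands at 73% of its change in bond order.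

Next we turn to the bonds at C7. For the new carbon-carbon bond, C7-C9 stands at 32% of its change in bond order, and for the bond to oxygen, C7-O1 stands at 25% of its change in bond order. Setting the hydrogen exchange beside the heavy-atom exchange, at the transition state, H2-C6 is further along than C7-C9, and C2-H2 is further along than C7-O1 at the transition state. The unevenness has its own measure, a synchronicity of 0.71 at the transition state.

Where does the saddle point stand between the two sides? We find that on average the four forming and breaking bonds stand at 51% of their change in bond order at the transition state, and this is a central transition state.

Now the energies. The calculation gives a barrier of 63.0 kcal/mol above the separate reactants. Comparing the two sides, we have a reaction energy of -17.2 kcal/mol. For the way back, formaldehyde and the unsaturated imine face a reverse barrier above the separate products that comes to 80.1 kcal/mol.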